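`CS[C:8](=[S:7])[O:1][C:6](C)(CCC#N)[CH3:9]>>CS[C:8]([SH:7])=[O:1].C[C:6](CCC#N)=[CH2:9]`

`CS[C:8](=[S:7])[O:1][C:6](C)(CC(F)(F)F)[CH3:9]>>CS[C:8]([SH:7])=[O:1].C[C:6](CC(F)(F)F)=[CH2:9]`

The two reactions drawn here belong to one class: read from left to right, each is a Chugaev elimination.

The reacting atoms are the same in the cyanomethyl member and the trifluoromethyl member. Each reactant is a methyl xanthate of a tertiary alcohol: oxygen O1 links the thiocarbonyl carbon C8, which carries the sulfur S7 and a methylthio group, to the tertiary carbon C6. C6 bears two methyl groups and a methylene carbon. One of the methyl carbons is C9, and H9 is one of its hydrogens. In both reactions H9 passes from C9 to S7: the H9-S7 bond forms and the H9-C9 bond breaks. The C6-O1 bond breaks as well. C9-C6 rises to a double bond, O1-C8 rises to a double bond, and C8-S7 drops to a single bond. At the transition state the reacting atoms H9, S7, C8, O1, C6 and C9 form a ring of six atoms. The one group that is changed is the cyanomethyl group of the cyanomethyl member, which is the trifluoromethyl group in the trifluoromethyl member. It is bonded to the methylene carbon on C6, two bonds from C6, and stands on no reacting atom and next to none. The products are a methyl dithiocarbonate, in which C8 carries the carbonyl oxygen O1, the thiol sulfur S7 with the former H9, and the methylthio group, and an alkene with the C9-C6 double bond, which carries the remaining methyl group and the chain with the changed group.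

Which barrier is the lower is said only for gaps over 1.0 kcal/mol; for either member a barrier is the height above the reactant at its lowest located minimum; the level and the medium stay the same throughout: B3LYP-D3(BJ)/def2-SVP, in the gas phase; the geometries come from B3LYP-D3(BJ)/def2-SVP for both kinds of energy, the harmonic frequencies from the same level; a free energy here means 298.15 K and an ideal gas at 1 atm for every molecule.

For the cyanomethyl member the barrier in electronic energy is 28.9 kcal/mol, for the trifluoromethyl member it is 30.3 kcal/mol: the cyanomethyl member has the lower barrier, by 1.4 kcal/mol.

In free energy, the cyanomethyl member has a barrier of 23.6 kcal/mol and the trifluoromethyl member one of 25.4 kcal/mol: the two lie 1.8 kcal/mol apart, and the cyanomethyl member has the lower barrier.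

Between electronic energy and free energy the two barriers move by -5.3 kcal/mol (the cyanomethyl member) and -4.9 kcal/mol (the trifluoromethyl member); the trifluoromethyl member's barrier less the cyanomethyl member's makes a gap of +1.4 kcal/mol before the change and of +1.8 kcal/mol after, a move of 0.4 kcal/mol.

Across 119 counted pairs of 134 reactions in this class, 5.3 kcal/mol is the median size of a barrier's move and 0.7 kcal/mol that of a gap's; eight of ten gaps move by 1.5 kcal/mol or less; taken over the 86 pairs whose gap is called in electronic energy: the same order in free energy in 69, the other order in none, too close to call in 17; the class's count takes in this pair too.

If a further pair of this class is in question, the gap in free energy is estimated as the gap in electronic energy, plus or minus 1.5 kcal/mol in eight cases of ten; a single barrier is another matter: its median move, 5.3 kcal/mol, is at least twice the gap's, 0.7 kcal/mol; the 1.5 kcal/mol comes from the spread of the gaps' moves and says nothing of the error of the harmonic treatment.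

The gap of this pair moves by 0.4 kcal/mol, which lies within the 1.5 kcal/mol that covers eight cases of ten; the cyanomethyl member has the lower barrier in electronic energy and in free energy alike: the order holds.

How often such an estimate holds was counted on some computed cases of the class; for further cases it may hold less often.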